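Bonds to make and break, by label, start from the drawing: `O=c1o[cH:1][cH:2][cH:9][cH:5]1.N#Cc1ccc([CH:8]=[CH2:3])cc1>>N#Cc1ccc([C@@H:8]2[C@H:5]3C(=O)O[C@H:1]([CH:2]=[CH:9]3)[CH2:3]2)cc1`. As drawn, from left to right, this step is a Diels-Alder reaction of a 2-pyrone with an alkene. Left of the arrow stand two molecules. The pyrone is a six-membered ring of five carbons and one oxygen, with a carbonyl group on the carbon next to that ring oxygen. Its diene is the run C1, C2, C9, C5, written with localised bonds as double bonds at C2-C1 and C5-C9 and a single bond at C9-C2. Ends of the run, the atoms that matter here: C1 carries the ring oxygen, C5 carries the carbonyl carbon, and each has one hydrogen. The alkene is a styrene: a vinyl group on a benzene ring, with a cyano group para to it. Its double bond is C8-C3. C8 carries the aryl ring and one hydrogen; C3 is the methylene end. Right of the arrow stands one molecule. Two bonds form: C5-C8 joins the aryl-bearing carbon to the carbon carrying the carbonyl, and C1-C3 joins the methylene end to the carbon carrying the ring oxygen. Nothing breaks outright as drawn. C2-C1 drops to a single bond, C5-C9 drops to a single bond, C8-C3 drops to a single bond, and C9-C2 rises to a double bond. Note for the product: C1 and C5 are now bridgeheads linked by three two-atom bridges, namely C2 and C9, then C3 and C8, then the ester group. C1, C5 and C8 are drawn as stereocentres. Throughout this class two molecules become one; the geometries, the harmonic frequencies and the energies all come from one level, B3LYP-D3(BJ)/def2-SVP in the gas phase; both reaction energies are differences between the separate, relaxed molecules of the two sides, product side less reactant side. The correction of this step is +4.7 kcal/mol: its reaction energy is -22.9 kcal/mol in electronic energy and -18.2 kcal/mol with zero-point energy. Every vibration keeps some energy even at absolute zero, its zero-point energy; where two molecules join, part of their translation and rotation turns into new vibrations, which add to the product side's zero-point energy. For the 22,029 computed steps of whatever class in which two molecules become one, the largest with 28 non-hydrogen atoms, the corrections have their median at +4.5 kcal/mol; +3.4 kcal/mol to +5.6 kcal/mol holds four in five; a step of an unknown class can go by this: add 4.5 kcal/mol to its electronic reaction energy, give or take 1.1 kcal/mol. That count is mostly of cycloadditions, though, and a whole class of any kind can lie outside its margin. Counting this class alone, 317 steps give a median correction of +4.5 kcal/mol, four in five between +4.1 kcal/mol and +4.9 kcal/mol; this step lies inside that range. The finer rule puts the reaction energy with zero-point energy of a further step of the class at its electronic reaction energy plus 4.5 kcal/mol, margin 0.4 kcal/mol (how far that range reaches from its median); a margin here is on the correction alone, not on the reaction energy's own accuracy. On this step, by the count of molecules alone, -22.9 kcal/mol plus 4.5 kcal/mol gives -18.4 kcal/mol, 0.2 kcal/mol from the computed -18.2 kcal/mol: inside the count's margin of 1.1 kcal/mol. The class's rule, worked likewise: -22.9 kcal/mol plus 4.5 kcal/mol gives -18.4 kcal/mol, 0.2 kcal/mol from the computed -18.2 kcal/mol, inside the class's margin of 0.4 kcal/mol; on this step neither rule is the closer.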